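`C[N:2]([SiH3:6])[CH:8]=[O:7]>>C/[N:2]=[CH:8]/[O:7][SiH3:6]`

`C[N:2]([SiH3:6])[C:8](c1ccc(Cl)cc1)=[O:7]>>C/[N:2]=[C:8](\c1ccc(Cl)cc1)[O:7][SiH3:6]`

As drawn, from left to right, either reaction is a 1,3-shift of a silyl group from nitrogen to oxygen.

In both reactions the reacting atoms are the same: a nitrogen, N2, carries a methyl group and the silyl group with Si6, and it is joined to the carbonyl carbon C8, whose double bond goes to O7. Each reactant is an amide with a silyl group on its nitrogen. In the hydrogen member this amide is a formamide, with a hydrogen on C8. In the 4-chlorophenyl member it is a benzamide, with a benzene ring on C8 that bears its chlorine para to C8. In both members Si6-O7 forms and Si6-N2 breaks in the same step. As drawn, N2-C8 rises to a double bond and C8-O7 drops to a single bond. The one group that differs, hydrogen in one member and 4-chlorophenyl in the other, stands on C8. This atom gains no bond partner and loses none, and it lies next to N2 and O7, the two atoms that lose and gain the bond to Si6. The changed group therefore sits next to those atoms. Each product is a silyl imidate: N2 keeps its methyl group and is doubly bonded to C8, O7 carries the silyl group, and C8 keeps the group it started with.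

The numbers compared are barriers at B3LYP-D3(BJ)/def2-SVP in the gas phase; each structure is optimised at B3LYP-D3(BJ)/def2-SVP, and the harmonic frequencies are computed on it at the same level; for either member a barrier is the height above the reactant at its lowest located minimum; gaps of 1.0 kcal/mol or less are left uncalled; zero-point-corrected means that the zero-point energy of the harmonic vibrations is added to the electronic energy.

In electronic energy the calculation gives 16.5 kcal/mol for the hydrogen member and 11.6 kcal/mol for the 4-chlorophenyl member; between the two lies a gap of 4.9 kcal/mol, the 4-chlorophenyl member being the lower.

The barriers in the zero-point-corrected energy are 16.2 kcal/mol for the hydrogen member and 11.2 kcal/mol for the 4-chlorophenyl member, a gap of 5.0 kcal/mol with the 4-chlorophenyl member as the lower.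

From electronic energy to the zero-point-corrected energy the hydrogen member's barrier moves by -0.3 kcal/mol and the 4-chlorophenyl member's by -0.4 kcal/mol; the gap between the two, counted as the 4-chlorophenyl member's barrier less the hydrogen member's, changes from -4.9 kcal/mol to -5.0 kcal/mol, by 0.1 kcal/mol.

Over 244 counted pairs, made of 171 reactions of this class, 0.5 kcal/mol is the median size of a barrier's move and 0.2 kcal/mol that of a gap's; eight of ten gaps move by 0.3 kcal/mol or less; the order that is called in electronic energy, in 162 pairs, stands in the zero-point-corrected energy in 151, is turned round in none and is too close to call in 11; this pair is one of those counted.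

When a further pair of the class is taken up, the gap in the zero-point-corrected energy is usually found within 0.3 kcal/mol of the gap in electronic energy; a barrier by itself moves by 0.5 kcal/mol in the median, at least twice as far as a gap (0.2 kcal/mol); these numbers are on the change of the kind of energy alone, not on how true the harmonic treatment is.

This pair's own move of the gap, 0.1 kcal/mol, lies within the 0.3 kcal/mol that covers eight cases of ten; the order of the two holds, with the 4-chlorophenyl member the lower in electronic energy as in the zero-point-corrected energy.

How often such an estimate holds was counted on some computed cases of the class; for further cases it may hold less often.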